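`COC(=O)[c:2]1[n:6][n:3][n:5](-c2cccc(Cl)c2)[n:9]1`

Start with what you can see on the drawing. The ring has five atoms, one carbon and four nitrogens. The ring carbon C2 carries the ester group, and N5 carries a phenyl ring with a chlorine on it. C2 is bonded to N6 and N9, while N5 is bonded to N3 and N9. Here is the step: `COC(=O)[c:2]1[n:6][n:3][n:5](-c2cccc(Cl)c2)[n:9]1>>COC(=O)[C:2]#[N+:9][N-:5]c1cccc(Cl)c1.[N:6]#[N:3]`.

The step drawn here, read from left to right, is a loss of dinitrogen from a 2,5-disubstituted tetrazole to a nitrile imine.

Which bonds go? Two break, C2-N6 and N5-N3. On the right of the arrow, C2-N9 is drawn as a triple bond, and N3-N6 is the triple bond of the departing dinitrogen.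

What would you expect from these structures alone? The forecaster reasoned that opening the ring would cost stabilisation. It reasoned that both bonds must loosen roughly in concert. The ester on C2 should help by conjugating with the developing nitrile carbon, and the aryl group on N5 should delocalise the negative charge. For the overall energy, the forecaster thought the triple bond of dinitrogen would compensate for the lost ring. Nitrile imines would still be high-energy dipoles, so the step should cost energy. The aryl and ester substituents should stabilise the dipole.

Now, how high is the saddle point? Before you answer, fix the convention: unless something else is named, an energy here is an electronic energy at ωB97M-V/def2-TZVP on geometries from B3LYP-D3(BJ)/def2-SVP in the gas phase, and a barrier is counted from the reactant at its lowest located minimum. The calculation finds a barrier in electronic energy above the reactant at its lowest located minimum at ωB97M-V/def2-TZVP//B3LYP-D3(BJ)/def2-SVP in the gas phase that comes to 43.8 kcal/mol. The blind forecast of 38.0 kcal/mol for the barrier in electronic energy above the reactant at its lowest located minimum at ωB97M-V/def2-TZVP//B3LYP-D3(BJ)/def2-SVP in the gas phase was 5.8 kcal/mol too low.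

Is that the only number you can call the barrier? Climb the ladder of energies with me. The first rung is a barrier in electronic energy with zero-point energy above the reactant at its lowest located minimum at ωB97M-V/def2-TZVP//B3LYP-D3(BJ)/def2-SVP in the gas phase that comes to 40.0 kcal/mol. Enthalpy is the next rung, with a barrier in enthalpy above the reactant at its lowest located minimum at ωB97M-V/def2-TZVP//B3LYP-D3(BJ)/def2-SVP in the gas phase that comes to 40.9 kcal/mol. Then you meet a barrier in free energy (harmonic, 1 atm) above the reactant at its lowest located minimum at ωB97M-V/def2-TZVP//B3LYP-D3(BJ)/def2-SVP in the gas phase that comes to 38.4 kcal/mol. Change the standard state and you read a barrier in free energy (harmonic, 1 M) above the reactant at its lowest located minimum at ωB97M-V/def2-TZVP//B3LYP-D3(BJ)/def2-SVP in the gas phase that comes to 38.4 kcal/mol.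

What happens to the soft vibrations? Grimme's treatment of low modes gives each vibration an entropy between that of a harmonic oscillator and that of a free rotor, the softer vibration lying closer to the rotor, while zero-point energy and enthalpy stay harmonic. With that treatment you get a barrier in free energy (low modes after Grimme, 1 atm) above the reactant at its lowest located minimum at ωB97M-V/def2-TZVP//B3LYP-D3(BJ)/def2-SVP in the gas phase that comes to 38.9 kcal/mol. The other standard state gives a barrier in free energy (low modes after Grimme, 1 M) above the reactant at its lowest located minimum at ωB97M-V/def2-TZVP//B3LYP-D3(BJ)/def2-SVP in the gas phase that comes to 38.9 kcal/mol.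

And from where do you count? Return to the bare electronic energy and take the end of the path as a starting point of its own: there you find a barrier in electronic energy above the minimum at the reactant end of the path at ωB97M-V/def2-TZVP//B3LYP-D3(BJ)/def2-SVP in the gas phase that comes to 43.8 kcal/mol.

Where does the step lead? The path ends with a reaction energy of 16.8 kcal/mol in electronic energy between the minima at the two ends of the path at ωB97M-V/def2-TZVP//B3LYP-D3(BJ)/def2-SVP in the gas phase. The geometry level has a reaction energy of 14.0 kcal/mol in electronic energy between the minima at the two ends of the path at B3LYP-D3(BJ)/def2-SVP in the gas phase. The products come to a reaction energy of 19.2 kcal/mol in electronic energy between the separate, relaxed molecules of the two sides at ωB97M-V/def2-TZVP//B3LYP-D3(BJ)/def2-SVP in the gas phase. The blind forecast of 14.0 kcal/mol for the reaction energy in electronic energy between the separate, relaxed molecules of the two sides at ωB97M-V/def2-TZVP//B3LYP-D3(BJ)/def2-SVP in the gas phase was 5.2 kcal/mol too low.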